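How high is the barrier for this step, and how close did a forecast made from the structures alone come?

A forecaster saw this reaction, `C1=C[C@H]2CCCC[C@@H]1[C@H]1C(=O)N(CCCCN3CCN(c4cnc[c:3]([Cl:2])n4)CC3)C(=O)[C@@H]21.n1[n-:9]ccc1>>N1(CCCCN2CCN(CC2)c2cnc[c:3](n2)-[n:9]2nccc2)C(=O)[C@@H]2[C@H](C1=O)[C@@H]1C=C[C@H]2CCCC1.[Cl-:2]`, with its changing bonds marked, and it saw no number of the calculation. In the drawing, C3 of the six-membered ring bears Cl2, and N9 is the charged nitrogen of the pyrazolide. C3-N9 forms and C3-Cl2 breaks. In kind, the step is an attack of an anionic nucleophile at a halogen-bearing aromatic carbon.

The forecaster reasoned that the two ring nitrogens would help hold the negative charge arriving at the ring. The forecaster argued that the piperazine nitrogen on the ring would push electron density in and make the ring less electrophilic. The forecaster judged the delocalised pyrazolide to be only a moderate nucleophile. The forecaster reasoned that the binding of the two partners would add to the intrinsic climb. The forecaster expected the barrier to exceed that of a strongly activated arene because of the amino donor and the stabilised nucleophile. The forecaster reasoned that the weak nucleophile and the deactivated ring would require substantial bond formation before chloride left. It expected C3-N9 in the transition state to be longer than in the product. It expected C3-Cl2 to be clearly stretched beyond its length in the reactant.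

So much for the reasoning from the drawing. Now let us set the calculation beside it, one item at a time.

Behind coordinates and energies stands OrbMol v2 (a neural network potential). The scale is gas-phase electronic energy, from the complex of the two partners.

Begin with the height of the climb. For this step the calculation yields a barrier that comes to 29.1 kcal/mol. The blind guess of 17.0 kcal/mol for the barrier lies 12.1 kcal/mol under the calculated value. The step as a whole has a reaction energy of -31.5 kcal/mol between the minima at either end, the products lying together as one complex. A single arrangement and conformer of the partners was followed, and a lower one is not ruled out.

Next come the two bonds at the transition state. Wiberg bond orders and charges come from GFN2-xTB.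

Look at the carbon-chlorine bond. The saddle point carries C3-Cl2 with a bond order of 0.89 at the saddle. The optimised reactant has C3-Cl2 of length 1.75 Å at the reactant end of the path, and the saddle point has a C3-Cl2 length of 1.79 Å in the transition state. The forecast of 2.05 Å for C3-Cl2 is 0.26 Å longer than the calculated value.

Now turn to the bond between the two partners. The saddle point carries C3-N9 with a bond order of 0.41. The optimised product has C3-N9 measuring 1.42 Å at the path's end, and the saddle point has C3-N9 of length 1.93 Å at the saddle point. The forecast of 1.85 Å for C3-N9 is 0.08 Å shorter than the calculated value. The potential aims to copy ωB97M-V/def2-TZVPD. The energy of the saddle point was lowered by three tenths of a kcal/mol, a shift fitted to DFT on like steps.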